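In `C[SiH:4](C)[O:1]/[CH:2]=[CH:8]\[C:5](c1ccccc1F)=[O:7]>>C[SiH:4](C)[O:7]/[C:5](c1ccccc1F)=[CH:8]\[CH:2]=[O:1]` one bond has to be made, O7-Si4, and one has to be broken, O1-Si4. As drawn, from left to right, this step is a 1,5-shift of a silyl group between the two oxygens of a silyl enol ether of a 1,3-dicarbonyl compound.

The reactant, `C[SiH:4](C)[O:1]/[CH:2]=[CH:8]\[C:5](=[O:7])c1ccccc1F`, carries its silicon on O1. Si4 bears two methyl groups and one hydrogen besides that oxygen, and these three substituents remain on Si4 in the product as well. O1 is the oxygen of the silyl enol ether: it is singly bonded to C2, and C2 is joined by a double bond to C8. C2 and C8 each bear one hydrogen. The double bond is drawn with O1 and C5 on the same side. C5 is the carbonyl carbon of an aryl ketone, doubly bonded to O7; its remaining substituent is a fluorophenyl group, whose fluorine stands on the ring carbon next to the one attached to C5. O7 bears nothing else in the reactant. The atoms O1, C2, C8, C5 and O7 make an unbranched chain of five atoms, with Si4 at one end of it.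

Four other bonds change their order in the same step. C5-C8 rises to a double bond and C2-O1 rises to a double bond, while O7-C5 drops to a single bond and C8-C2 drops to a single bond. In the product, `C[SiH:4](C)[O:7]/[C:5](=[CH:8]\[CH:2]=[O:1])c1ccccc1F`, Si4 stands on O7, C5 bears O7, the aryl group and a double bond to C8, and C2 is an aldehyde carbon with O1 as its carbonyl oxygen. The new double bond is drawn with O7 and C2 on the same side.

The geometries come from B3LYP-D3(BJ)/def2-SVP; the barriers, electronic energies in the gas phase, count from the reactant at its lowest located minimum. From B3LYP-D3(BJ)/def2-SVP to B3LYP-D3(BJ)/def2-TZVP this step's barrier goes from 7.3 kcal/mol to 8.0 kcal/mol: by +0.7 kcal/mol. For that change the class's median is +0.7 kcal/mol over 96 steps computed alike; eight of ten lie between +0.2 kcal/mol and +1.4 kcal/mol; this step lies inside that span. Add the class's median to a barrier at B3LYP-D3(BJ)/def2-SVP: in eight of ten or more of these steps the sum lay within 0.7 kcal/mol of the barrier at B3LYP-D3(BJ)/def2-TZVP; on a next step of the class allow for as much. On this step itself 7.3 kcal/mol with the median added gives 8.0 kcal/mol, 0.0 kcal/mol from the 8.0 kcal/mol at B3LYP-D3(BJ)/def2-TZVP: within that allowance; taken as it is, the barrier at B3LYP-D3(BJ)/def2-SVP misses that at B3LYP-D3(BJ)/def2-TZVP by 0.7 kcal/mol; this step is itself among the 96 steps counted.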